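`O=[C:7]1[NH:4][C@H:3]2C[N:2]12`

Two bonds have to go: C3-N2 breaks and N4-C7 breaks. I start from `O=[C:7]1[NH:4][C@H:3]2C[N:2]12`. N2 is joined to both C3 and C7. N4 is joined to both as well. That makes a ring of four atoms in the drawn molecule. N2 and C3 also share a methylene carbon, and that closes a ring of three atoms.

Now I cut. With the two bonds gone, C3-N4 rises to a double bond. N2-C7 rises to a double bond too. C7 keeps its oxygen. The methylene carbon still links C3 to N2, so nothing falls apart into two molecules. I arrive at an open chain, `[H]/[N:4]=[CH:3]\C[N:2]=[C:7]=O`. Both rings of the drawn reactant are gone.

What does the saddle point look like? The reacting atoms N2, C3, N4 and C7 form a ring of four atoms there. The saddle point and the minima on both sides of it were optimised at B3LYP-D3(BJ)/def2-SVP. All other levels are single points on those structures.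

How high is the barrier? How much does the number move when I change the level? I need a convention before any energy: what follows is electronic energy at B3LYP-D3(BJ)/def2-SVP in the gas phase wherever nothing else is named, with each barrier counted from the minimum at the reactant end of the path.

Shifts come before totals. I begin with the same level minus its dispersion term: going from B3LYP-D3(BJ)/def2-SVP to B3LYP/def2-SVP//B3LYP-D3(BJ)/def2-SVP, in electronic energy in the gas phase, moves the barrier, counted from the minimum at the reactant end of the path, by 0.4 kcal/mol, which counts as about the same. Next level, and here the computed shift has a direction: going from B3LYP-D3(BJ)/def2-SVP to M06-2X/def2-TZVP//B3LYP-D3(BJ)/def2-SVP, in electronic energy in the gas phase, raises the barrier, counted from the minimum at the reactant end of the path, by 3.8 kcal/mol. Then the third one: going from B3LYP-D3(BJ)/def2-SVP to ωB97M-V/def2-TZVP//B3LYP-D3(BJ)/def2-SVP, in electronic energy in the gas phase, raises the barrier, counted from the minimum at the reactant end of the path, by 2.0 kcal/mol.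

Now the barriers themselves, in the same order. As computed, with the saddle point and the minima on both sides kept as optimised at B3LYP-D3(BJ)/def2-SVP, the barrier in electronic energy above the minimum at the reactant end of the path in the gas phase comes to 31.9 kcal/mol at B3LYP-D3(BJ)/def2-SVP, 32.3 kcal/mol at B3LYP/def2-SVP, 35.7 kcal/mol at M06-2X/def2-TZVP and 34.0 kcal/mol at ωB97M-V/def2-TZVP.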